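`[Br-:2].C[S@@+:9](Cc1ccc(F)cc1)[CH3:3]`

Start with what is on the page. The salt has a sulfur, S9, that carries a formal positive charge and three carbon groups: the methyl carbon C3, a second methyl, and a methylene that links S9 to a benzene ring with a fluorine para to that link. The other partner is a bare bromide, Br2, with a formal negative charge. C3 bears three hydrogens, and its only other neighbour is S9. Of the three carbons on S9, the drawing picks out C3 as the one that gets attacked.

The reaction as drawn is `[Br-:2].C[S@@+:9](Cc1ccc(F)cc1)[CH3:3]>>[Br:2][CH3:3].C[S:9]Cc1ccc(F)cc1`. The step drawn here, read from left to right, is a bimolecular nucleophilic substitution at an onium salt by an anion.

Read the right-hand side against the left. Br2 now sits on C3 in neutral methyl bromide, and S9 is the sulfur of a neutral sulfide that keeps the second methyl and the methylene. The new bond Br2-C3 forms and C3-S9 breaks. The fluorine, the ring, the methylene and the second methyl keep their connections throughout. The drawing alone leaves two practical matters open: how high the climb is, and where its top lies between the two ends.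

For everything below, unless something else is named, an energy here is an electronic energy at B3LYP-D3(BJ)/ma-def2-SVP (with p functions on hydrogen) in a conductor-like polarizable continuum model of acetonitrile, and a barrier is counted from the complex of the two partners; the geometries were optimised in that medium too. In the same way, the bond orders are of Wiberg's kind, in the IAO basis. The path has a single stage.

Take the carbon C3 and its two neighbours, Br2 and S9, on the way up. In the calculation, at 27% of the stretch of the path in which the bonds change the electronic energy at B3LYP-D3(BJ)/ma-def2-SVP (with p functions on hydrogen) in a conductor-like polarizable continuum model of acetonitrile is 19.3 kcal/mol above the complex of the two partners, with Br2-C3 at 2.70 Å (bond order 0.20), C3-S9 at 2.16 Å (0.73).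

Where does the transition state lie? The transition state is reached at 54% of the stretch of the path in which the bonds change.

How far have the bond changes come at that point? Judged by how far the bond changes have come at the transition state, 55% on average (under 40% early, over 60% late), the transition state is central; the per cent of the stretch says where it lies on the way, which is another measure.

How high is the top? The computed climb is a 25.3 kcal/mol barrier at B3LYP-D3(BJ)/ma-def2-SVP (with p functions on hydrogen) in a conductor-like polarizable continuum model of acetonitrile, in electronic energy, above the complex of the two partners. Beside it stands a 31.0 kcal/mol barrier at ωB97M-V/def2-TZVP//B3LYP-D3(BJ)/ma-def2-SVP (with p functions on hydrogen) in a conductor-like polarizable continuum model of acetonitrile, in electronic energy, above the complex of the two partners.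

Now back to C3, with Br2-C3 and C3-S9 as the two bonds to read. Then at 96% of the stretch of the path in which the bonds change the electronic energy at B3LYP-D3(BJ)/ma-def2-SVP (with p functions on hydrogen) in a conductor-like polarizable continuum model of acetonitrile is 16.3 kcal/mol above the complex of the two partners, with Br2-C3 at 2.04 Å (bond order 0.92), C3-S9 at 2.87 Å (0.06).

At 96% of that stretch the path is not yet at its end: the energy there lies 3.7 kcal/mol above the minimum at the product end of the path. The calculation gives a 12.6 kcal/mol reaction energy at B3LYP-D3(BJ)/ma-def2-SVP (with p functions on hydrogen) in a conductor-like polarizable continuum model of acetonitrile, in electronic energy, between the minima at the two ends of the path.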